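`C1C[CH2:2]O[CH:4]=[N:8]1`

The atoms that take part in this rearrangement close a ring of five: H2, C2, the ring oxygen, C4 and N8. They belong to a six-membered heterocycle, `C1C[CH2:2]O[CH:4]=[N:8]1`, in which C2 is a methylene carbon bonded to the ring oxygen, C4 is the carbon between that oxygen and N8, and C4 is drawn with a double bond to N8. The product is `C1C[CH-:2][O+]=[CH:4][NH:8]1`. The heavy-atom skeleton of the six-membered ring is the same on both sides of the equation; what moves is one hydrogen atom. C2-H2 breaks. N8-H2 forms. In the drawing of the product C2 carries a formal negative charge, the oxygen a formal positive charge, and the double bond of C4 now goes to the oxygen.

Several matters are left open by the drawings. How high is the barrier for carrying H2 across the ring? Where on the path does the transition state lie? Does the transfer pass through any intermediate stage? And where does H2 stand, relative to C2 and N8, at successive positions beyond the top?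

Two conventions are needed for what comes next. For the energies, the level is B3LYP-D3(BJ)/def2-SVP in the gas phase and the energies are given in electronic energy, unless something else is named; a barrier is counted from the minimum at the reactant end of the path. For the description of bonding, the bond orders are of Wiberg's kind, in the IAO basis and the charges are IAO charges.

On the overall form of the path, the calculation gives a plain result: the path runs in one stage. As to the location of the saddle point, the transition state lies at 35% of the stretch of the path in which the bonds change. A separate criterion is available, and judged by how far the bond changes have come, the transition state is late. For the height of the saddle point the calculation gives a barrier of 71.1 kcal/mol in electronic energy above the minimum at the reactant end of the path at B3LYP-D3(BJ)/def2-SVP in the gas phase. A single-point evaluation on the same geometries gives a barrier of 73.7 kcal/mol in electronic energy above the minimum at the reactant end of the path at ωB97M-V/def2-TZVP//B3LYP-D3(BJ)/def2-SVP in the gas phase.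

The progress of each of the two bonds to hydrogen can be located individually. According to the calculation, N8-H2 reaches half of its change at 29% of the stretch of the path in which the bonds change, and C2-H2 reaches half of its change at 29% of that stretch.

Beyond the saddle point, the thing to look at is the position of H2 between its two partners, read from both distances and both bond orders. The calculation shows that at 49% of the stretch of the path in which the bonds change the electronic energy at B3LYP-D3(BJ)/def2-SVP in the gas phase is 68.9 kcal/mol above the minimum at the reactant end of the path, with N8-H2 at 1.10 Å (bond order 0.75), C2-H2 at 1.95 Å (0.17).

What remains to be examined is the product end of the stretch. There the quantities of interest are the residual bonding between C2 and H2, the length of the bond from N8 to H2, and the energy at which the path stands relative to its starting minimum. The calculation shows that at 99% of that stretch the energy is 63.6 kcal/mol, with N8-H2 at 1.05 Å (bond order 0.86), C2-H2 at 2.68 Å (0.06).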